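For the step `C[C:5](N[C:4](=O)[NH2:8])=[C:7](C)C>>C[C:5]1([C:7](C)(C)[NH2:8])N[C:4]1=O`, what barrier do two kinds of calculation give on one set of geometries, where does the step stand among its class, and what is to be allowed for on a next step of that class?

The steps of one class all share one pattern of changing bonds between the same elements; in this step a carbon-carbon bond forms, a carbon-nitrogen bond forms, a carbon-nitrogen bond breaks and a carbon-carbon double bond becomes a single bond; the members are steps that start from one molecule, taken from two public data sets and computed anew. The class takes in which changing bonds share an atom and leaves out all else in a structure; in size the members go up to 10 non-hydrogen atoms.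

The bonds to make are C4-C5 and C7-N8, the bond to break is C4-N8, and C5-C7 drops to a single bond. The reactant is a urea: C4 is the carbonyl carbon, bonded to its oxygen, to the terminal amino nitrogen N8 and to an unlabelled nitrogen that bears one hydrogen. That unlabelled nitrogen links C4 to C5, one end of a tetrasubstituted alkene. C5 also carries a methyl group, and C7, the other alkene end, carries two methyl groups. At the saddle point the reacting atoms C4, C5, C7 and N8 form a ring of four atoms. New in the product is a three-membered lactam ring made up of C4, C5 and the unlabelled nitrogen. C5 now bears its methyl group and C7 outside that ring, and C7 bears two methyl groups and the amino group N8.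

Both barriers are electronic energies in the gas phase, counted from the minimum at the reactant end of the path, on geometries from B3LYP-D3(BJ)/def2-SVP. This step's barrier reads 83.6 kcal/mol at M06-2X/def2-TZVP and 82.3 kcal/mol at ωB97M-V/def2-TZVP, a move by -1.3 kcal/mol. Its class, 182 steps computed alike, has a median of -1.1 kcal/mol for that change, with eight of ten from -2.2 kcal/mol to -0.2 kcal/mol: this step lies inside that span. For a next step of this class computed alike, add the class's median to its barrier at M06-2X/def2-TZVP and allow 1.1 kcal/mol either way for the barrier at ωB97M-V/def2-TZVP: eight of ten or more of the counted steps lay inside. Taken as it is, this step's barrier at M06-2X/def2-TZVP misses the one at ωB97M-V/def2-TZVP by 1.3 kcal/mol; once the median is added the distance is 0.2 kcal/mol (the sum: 82.5 kcal/mol): within the allowance. The 182 steps counted include this step.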